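Where on its path does the saddle point lie for `Cl[C:4]#[N+:8][O-:7].C[C:9](c1ncco1)=[O:2]>>C[C@:9]1(c2ncco2)[O:7][N:8]=[C:4](Cl)[O:2]1`, and how does this step stand among others of its kind?

C4-O2 and O7-C9 are the two bonds that have to be made. O2-C9, the carbonyl double bond, drops to a single bond, and C4-N8, drawn triple in the reactant, stands double in the product. No atom leaves: every atom of the two reactants ends up in the one product.

As drawn, from left to right, this step is a 1,3-dipolar cycloaddition of a nitrile oxide to a carbonyl group.

Now take the molecules one at a time. `Cl[C:4]#[N+:8][O-:7]` is the nitrile oxide, a chain of C4, N8 and O7 with a chlorine on C4. N8 carries the formal positive charge and O7 the formal negative one. C4 has two neighbours, the chlorine and N8, and O7 has N8 alone.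

`C[C:9](c1ncco1)=[O:2]` is the ketone. C9 is its carbonyl carbon, double-bonded to O2. C9 bears a methyl group and an oxazole ring, and that ring is attached through its carbon between the ring nitrogen and the ring oxygen. Neither C4 nor C9 bears a hydrogen. The atoms of the oxazole ring carry no labels, and the ring is drawn alike in the ketone and in the product.

The two outer atoms of the nitrile oxide go to the two atoms of the carbonyl group, with C4 joining O2 and O7 joining C9. In the product `C[C@:9]1(c2ncco2)[O:7][N:8]=[C:4](Cl)[O:2]1` a five-membered ring runs from C9 through O7, N8, C4 and O2 back to C9. C4 now bears the chlorine, N8 and O2. C9 bears the methyl group, the oxazole ring, O2 and O7, four different groups, and it is drawn with one configuration. N8 is double-bonded to C4 and single-bonded to O7, and the product is drawn with no formal charges. At the saddle point the reacting atoms form a ring of five atoms.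

At B3LYP-D3(BJ)/def2-SVP in the gas phase: electronic energies, counted from the complex of the two partners; a bond's progress is the share made of its change in Wiberg bond order between the path's two ends. This step's barrier is 14.5 kcal/mol and its reaction energy -28.0 kcal/mol. The saddle point in numbers: C4-O2 1.94 Å (bond order 0.31) and O7-C9 2.26 Å (bond order 0.22). The 72 steps of its class, computed alike, have a median of 30% for how far the two forming bonds have come at the saddle point, and eight of ten lie between 27% and 31%; here it is 27% on the mean: this step lies at the lower edge of that span, within a point of its end. Cut in two at their median reaction energy, -27.9 kcal/mol, these steps stand so: the more downhill half has its saddle points at a median of 29%, the other half at 30%: within a point of each other: in this class the two halves do not part; this step is of the more downhill half. Three classes, computed alike and ordered by their median reaction energies, each with that median and, behind it, the median of how far the bonds have come at its saddle points: 263 steps of the kind a 1,3-dipolar cycloaddition of an azomethine ylide to an alkene: -43.1 kcal/mol, 26%; this step's own class, 72 steps: -27.9 kcal/mol, 30%; 81 steps of the kind a 1,5-electrocyclisation of a vinyldiazo compound to a 3H-pyrazole: -4.2 kcal/mol, 41%. In this step's class the bonds have come within 3 points of the class's median in eight of ten or more of the steps: so much to allow for on a next step of the class. On the same geometries the more reliable ωB97M-V/def2-TZVP gives this step a reaction energy of -38.8 kcal/mol. At ωB97M-V/def2-TZVP the median reaction energy for this step's class would be about -38 kcal/mol in place of -27.9 kcal/mol. At ωB97M-V/def2-TZVP the median reaction energy for the 1,3-dipolar cycloaddition of an azomethine ylide to an alkene would be about -52 kcal/mol in place of -43.1 kcal/mol. At ωB97M-V/def2-TZVP the median reaction energy for the 1,5-electrocyclisation of a vinyldiazo compound to a 3H-pyrazole would be about -11 kcal/mol in place of -4.2 kcal/mol.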